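Bonds to make and break, by atom label, in `C[SiH:7](C)[CH2:6][C:2](c1ccc(C#N)cc1)=[O:8]>>C[SiH:7](C)[O:8][C:2](c1ccc(C#N)cc1)=[CH2:6]`: Si7-O8 forms and Si7-C6 breaks.

The step drawn here, read from left to right, is a 1,3-shift of a silyl group from carbon to oxygen.

What is the molecule on the left? It is a ketone. The carbonyl carbon C2 is double-bonded to O8 and carries two carbon partners: the methylene carbon C6 and a benzene ring with a cyano group para to C2. C6 holds two hydrogens and the silyl group, whose silicon Si7 bears two methyl groups and one hydrogen.

What is the molecule on the right? It is a silyl enol ether. O8 links Si7 to C2, and C6 is the methylene end of a carbon-carbon double bond.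

In what sequence are the reacting atoms joined on each side? On the left, the four atoms form the chain Si7, C6, C2, O8. On the right, they form the chain C6, C2, O8, Si7.

What becomes of the two bonds at C2 within that chain? C6-C2 rises to a double bond. C2-O8 drops to a single bond.

All energies are electronic energies in the gas phase; by reaction energy is meant the difference between the reactant and the product, each at its lowest located minimum; both levels are run on one set of geometries, from B3LYP-D3(BJ)/def2-SVP.

At B3LYP/def2-SVP this step's reaction energy is -8.9 kcal/mol; at B3LYP-D3(BJ)/def2-SVP it is -7.7 kcal/mol; that is a shift of +1.2 kcal/mol.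

In this class, with 203 steps counted, the shift has its median at +1.4 kcal/mol; +0.2 kcal/mol to +2.8 kcal/mol holds eight of ten; this step is among those counted and lies inside that span.

On a further step of the class, the reaction energy at B3LYP-D3(BJ)/def2-SVP is estimated as the one at B3LYP/def2-SVP plus 1.4 kcal/mol; the margin is 1.4 kcal/mol, as far as that span reaches from the median; the margin tells how well the one level can stand in for the other in this class, not how accurate either is.

This step by the rule: -8.9 kcal/mol plus 1.4 kcal/mol comes to -7.5 kcal/mol; at B3LYP-D3(BJ)/def2-SVP the calculation gives -7.7 kcal/mol, 0.2 kcal/mol away, inside the margin.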